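In `C=C/[CH:8]=[N+:9](/C)[O-:2].CO[C:7](C)=[CH2:4]>>C=C[C@@H:8]1[N:9](C)[O:2][C@@:7](C)(OC)[CH2:4]1`, C8 carries a vinyl group and a double bond to N9, N9 carries a methyl group and O2 with its negative formal charge, and on the other partner C7 bears a methoxy group and a methyl group while C4 is a methylene end. As drawn, from left to right, this step is a 1,3-dipolar cycloaddition of a nitrone to an alkene. C8-C4 and O2-C7 form, while C8-N9 and C4-C7 each drop to a single bond. The product holds a five-membered ring of C4, C7, O2, N9 and C8, with the vinyl group still on C8.

The forecaster reasoned that the methoxy group would push density onto C4 and that the vinyl group on C8 would lower the empty orbital of the dipole. The forecaster expected a barrier below that of an unactivated case from this polarity match. The forecaster reasoned that two pi bonds would give way to two sigma bonds in the new ring. It expected lost conjugation of the vinyl group, lost stabilisation of the alkene and a new quaternary centre at C7 to offset part of that gain. It concluded that the step should run clearly downhill.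

Here the level is ωB97M-V/def2-TZVP//B3LYP-D3(BJ)/def2-SVP in the gas phase, energies are told in electronic energy and a barrier is measured from the separated molecules, save where something else is named. The calculation gives a 16.4 kcal/mol barrier at ωB97M-V/def2-TZVP//B3LYP-D3(BJ)/def2-SVP in the gas phase, in electronic energy, above the separated molecules. Concerning the height of this climb, the blind forecast of 14.0 kcal/mol for the barrier in electronic energy above the separated molecules at ωB97M-V/def2-TZVP//B3LYP-D3(BJ)/def2-SVP in the gas phase lies 2.4 kcal/mol under the calculated value.

The same saddle point also carries a 20.3 kcal/mol barrier at ωB97M-V/def2-TZVP//B3LYP-D3(BJ)/def2-SVP in the gas phase, in electronic energy, above the complex of the two partners. Counted from the complex of the two partners the barrier in electronic energy at B3LYP-D3(BJ)/def2-SVP in the gas phase is 7.0 kcal/mol higher than counted from the separated molecules. One caution: in a basis of this size each partner borrows the other's basis functions once the two are close, which lowers the complex and the transition state by a few kcal/mol against the separated molecules (basis-set superposition).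

Now the level of theory. One set of structures, the saddle point and the minima on both sides as optimised at B3LYP-D3(BJ)/def2-SVP, gives a barrier in electronic energy above the separated molecules in the gas phase of 11.5 kcal/mol at B3LYP-D3(BJ)/def2-SVP, 10.8 kcal/mol at PBE0-D3(BJ)/def2-SVP, 16.8 kcal/mol at ωB97X-D/6-311+G(d,p), 13.3 kcal/mol at ωB97X-D/def2-SVP and 16.4 kcal/mol at ωB97M-V/def2-TZVP. Taken singly, going from B3LYP-D3(BJ)/def2-SVP to PBE0-D3(BJ)/def2-SVP//B3LYP-D3(BJ)/def2-SVP, in electronic energy in the gas phase, moves the barrier, counted from the separated molecules, by 0.7 kcal/mol: the two values count as about the same. In a second comparison, going from B3LYP-D3(BJ)/def2-SVP to ωB97X-D/def2-SVP//B3LYP-D3(BJ)/def2-SVP, in electronic energy in the gas phase, raises the barrier, counted from the separated molecules, by 1.8 kcal/mol. In a third, going from B3LYP-D3(BJ)/def2-SVP to ωB97X-D/6-311+G(d,p)//B3LYP-D3(BJ)/def2-SVP, in electronic energy in the gas phase, raises the barrier, counted from the separated molecules, by 5.3 kcal/mol.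

Solvent comes last. At B3LYP-D3(BJ)/def2-SVP, in electronic energy, a conductor-like polarizable continuum model of toluene in place of the gas phase raises the barrier, counted from the separated molecules, by 2.2 kcal/mol, and at B3LYP-D3(BJ)/def2-SVP, in electronic energy, the SMD (solvation model based on density) continuum model of toluene in place of the gas phase raises the barrier, counted from the separated molecules, by 2.5 kcal/mol. In the same way, at B3LYP-D3(BJ)/def2-SVP, in electronic energy, a conductor-like polarizable continuum model of acetonitrile in place of the gas phase raises the barrier, counted from the separated molecules, by 4.0 kcal/mol, and at B3LYP-D3(BJ)/def2-SVP, in electronic energy, the SMD (solvation model based on density) continuum model of acetonitrile in place of the gas phase raises the barrier, counted from the separated molecules, by 3.8 kcal/mol.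

The path spans a -27.3 kcal/mol reaction energy at ωB97M-V/def2-TZVP//B3LYP-D3(BJ)/def2-SVP in the gas phase, in electronic energy, between the minima at the two ends of the path. The step also shows a -32.4 kcal/mol reaction energy at ωB97M-V/def2-TZVP//B3LYP-D3(BJ)/def2-SVP in the gas phase, in electronic energy, between the separate, relaxed molecules of the two sides. The path further shows a -17.4 kcal/mol reaction energy at B3LYP-D3(BJ)/def2-SVP in the gas phase, in electronic energy, between the minima at the two ends of the path. The blind forecast of -28.0 kcal/mol for the reaction energy in electronic energy between the separate, relaxed molecules of the two sides at ωB97M-V/def2-TZVP//B3LYP-D3(BJ)/def2-SVP in the gas phase lies 4.4 kcal/mol over the calculated value.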